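`C[C:2](C(N)[C:4](O)=[O:6])([OH:8])[CH2:5]O`

A carboxylic acid carbon, C4, and a tertiary alcohol carbon, C2, stand on either side of one unlabelled carbon that bears the amino group, and C2 also carries the methylene carbon C5 with a hydroxyl on it: `C[C:2](C(N)[C:4](O)=[O:6])([OH:8])[CH2:5]O>>C[C:2](C(N)[C:4](O)([OH:6])[CH2:5]O)=[O:8]`. In this step, as in every member of its class, a carbon-carbon bond forms, a hydrogen-oxygen bond forms, a carbon-carbon bond breaks, a hydrogen-oxygen bond breaks, a carbon-oxygen single bond becomes a double bond and a carbon-oxygen double bond becomes a single bond; the members are steps that start from one molecule, all from two public data sets and recomputed here. The sorting looks at the changing bonds and at which of them share an atom, at nothing beyond in the molecule; the members hold up to 10 non-hydrogen atoms.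

The starting molecule is an open-chain amino acid. C2 has four neighbours and no hydrogen: a methyl group, the hydroxyl oxygen O8 with its hydrogen H8, the methylene carbon C5, and the amino-bearing carbon. C5 holds two hydrogens and its own hydroxyl. C4 holds the amino-bearing carbon, a hydroxyl group and the carbonyl oxygen O6. C2 and C4 share that one carbon as a neighbour and have no bond between them.

Two things are exchanged in this step. The methylene carbon changes partner: C2-C5 breaks and C5-C4 forms, and C5 keeps its hydroxyl. The hydrogen changes oxygen: O8-H8 breaks and O6-H8 forms. C2-O8 rises to a double bond, and C4-O6 drops to a single bond. At the saddle point the reacting atoms C2, C5, C4, O6, H8 and O8 form a ring of six atoms.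

The product, `C[C:2](=[O:8])C(N)[C:4](O)([OH:6])[CH2:5]O`, is a methyl ketone at C2, with O8 as its carbonyl oxygen. Its C4 now bears two hydroxyl groups on the one carbon, one of them new on O6, and also the methylene carbon C5.

In this class one molecule passes through the saddle point; its barriers here are measured from the minimum at the reactant end of the path, at B3LYP-D3(BJ)/def2-SVP, on that level's own geometries and harmonic frequencies, the gas ideal at 1 atm, 298.15 K. To reach a free energy of activation the electronic barrier is corrected for zero-point energy, for thermal enthalpy and, through minus the temperature times its change, for entropy. In free energy the barrier of this step reads 65.2 kcal/mol, in electronic energy 68.6 kcal/mol: they differ by the correction, -3.4 kcal/mol. 162 steps of the class are counted: their median correction is -2.6 kcal/mol, and four of five run from -4.0 kcal/mol to -1.5 kcal/mol; this step's correction lies inside that range. With only the electronic barrier of a further step in hand: take off 2.6 kcal/mol, keep 1.4 kcal/mol as margin; at least four of five counted steps lay inside. Here: 68.6 kcal/mol less 2.6 kcal/mol leaves 66.0 kcal/mol, against 65.2 kcal/mol computed: 0.8 kcal/mol apart, inside the margin.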